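In `FC(F)(F)/[N:3]=[CH:8]/c1ccccc1` the trifluoromethyl group stands on N3, while C8 carries the phenyl ring and one hydrogen; a double bond joins C8 and N3. The partner, `[BH3-:6][NH3+:7]`, has three hydrogens on B6, H6 among them, and three on N7, H7 among them, with a formal negative charge on B6 and a formal positive charge on N7. The whole change is `[BH3-:6][NH3+:7].FC(F)(F)/[N:3]=[CH:8]/c1ccccc1>>[BH2:6][NH2:7].FC(F)(F)[NH:3][CH2:8]c1ccccc1`. H6 moves from boron to carbon and H7 from nitrogen to nitrogen. Two bonds form, H7-N3 and H6-C8, and two break, H7-N7 and B6-H6, while C8-N3 drops to a single bond. The products are `BN` and `FC(F)(F)NCc1ccccc1`.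

How high is the saddle point of this step, and does one number serve for every kind of energy and every level of theory? What follows is electronic energy at ωB97M-V/def2-TZVP on geometries from B3LYP-D3(BJ)/def2-SVP in the gas phase wherever nothing else is named, with each barrier counted from the separated molecules. On that footing the calculation places a 7.7 kcal/mol barrier in electronic energy above the separated molecules at ωB97M-V/def2-TZVP//B3LYP-D3(BJ)/def2-SVP in the gas phase.

Zero-point energy is the first kind to consider, and with it the step has a 7.0 kcal/mol barrier in electronic energy with zero-point energy above the separated molecules at ωB97M-V/def2-TZVP//B3LYP-D3(BJ)/def2-SVP in the gas phase. As a shift, going from electronic energy to electronic energy with zero-point energy at B3LYP-D3(BJ)/def2-SVP in the gas phase moves the barrier, counted from the separated molecules, by 0.7 kcal/mol, which counts as about the same. Enthalpy comes next, with a 6.1 kcal/mol barrier in enthalpy above the separated molecules at ωB97M-V/def2-TZVP//B3LYP-D3(BJ)/def2-SVP in the gas phase. Here the shift runs as follows: going from electronic energy to enthalpy at B3LYP-D3(BJ)/def2-SVP in the gas phase lowers the barrier, counted from the separated molecules, by 1.6 kcal/mol. The step then has an 18.1 kcal/mol barrier in free energy (harmonic, 1 atm) above the separated molecules at ωB97M-V/def2-TZVP//B3LYP-D3(BJ)/def2-SVP in the gas phase. For that change of kind, going from electronic energy to free energy (harmonic, 1 atm) at B3LYP-D3(BJ)/def2-SVP in the gas phase raises the barrier, counted from the separated molecules, by 10.5 kcal/mol.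

The treatment of low modes after Grimme gives each vibration an entropy between that of a harmonic oscillator and that of a free rotor, closer to the rotor the softer the vibration, while zero-point energy and enthalpy stay harmonic. With this treatment the step has an 18.9 kcal/mol barrier in free energy (low modes after Grimme, 1 atm) above the separated molecules at ωB97M-V/def2-TZVP//B3LYP-D3(BJ)/def2-SVP in the gas phase. Expressed as a shift, going from electronic energy to free energy (low modes after Grimme, 1 atm) at B3LYP-D3(BJ)/def2-SVP in the gas phase raises the barrier, counted from the separated molecules, by 11.2 kcal/mol.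

The standard state remains. The harmonic treatment now gives a 16.2 kcal/mol barrier in free energy (harmonic, 1 M) above the separated molecules at ωB97M-V/def2-TZVP//B3LYP-D3(BJ)/def2-SVP in the gas phase, and its shift is this: going from electronic energy to free energy (harmonic, 1 M) at B3LYP-D3(BJ)/def2-SVP in the gas phase raises the barrier, counted from the separated molecules, by 8.6 kcal/mol. The calculation with low modes after Grimme arrives at a 17.0 kcal/mol barrier in free energy (low modes after Grimme, 1 M) above the separated molecules at ωB97M-V/def2-TZVP//B3LYP-D3(BJ)/def2-SVP in the gas phase. For this last kind, going from electronic energy to free energy (low modes after Grimme, 1 M) at B3LYP-D3(BJ)/def2-SVP in the gas phase raises the barrier, counted from the separated molecules, by 9.3 kcal/mol.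

The level of theory is the remaining question. Side by side, keeping the structures of the saddle point and of the minima on both sides as B3LYP-D3(BJ)/def2-SVP gave them, the barrier in electronic energy above the separated molecules in the gas phase is 1.5 kcal/mol at B3LYP-D3(BJ)/def2-SVP, 4.1 kcal/mol at B3LYP-D3(BJ)/6-31G(d), 6.2 kcal/mol at M06-2X/def2-TZVP, 2.5 kcal/mol at PBE0-D3(BJ)/def2-TZVP and 7.7 kcal/mol at ωB97M-V/def2-TZVP. Taking the levels one at a time, in electronic energy in the gas phase, the change from B3LYP-D3(BJ)/def2-SVP to B3LYP-D3(BJ)/6-31G(d)//B3LYP-D3(BJ)/def2-SVP raises the barrier, counted from the separated molecules, by 2.6 kcal/mol. For the second, in electronic energy in the gas phase, the change from B3LYP-D3(BJ)/def2-SVP to M06-2X/def2-TZVP//B3LYP-D3(BJ)/def2-SVP raises the barrier, counted from the separated molecules, by 4.7 kcal/mol. For the third, in electronic energy in the gas phase, the change from B3LYP-D3(BJ)/def2-SVP to PBE0-D3(BJ)/def2-TZVP//B3LYP-D3(BJ)/def2-SVP raises the barrier, counted from the separated molecules, by 1.1 kcal/mol.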